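Which bonds change when this chlorinated nitrile oxide meets this acrylate, and how high is the barrier from one calculation to the next?

Start with the two partners as drawn and look at what hangs on each reacting atom. One partner is `Cl[C:1]#[N+:7][O-:8]`. Its chlorine sits on C1, C1 is triple-bonded to N7, and N7 carries O8, with a formal plus charge on N7 and a formal minus charge on O8. The other partner is `COC(=O)[C:9](OC(C)=O)=[CH2:4]`. Its double bond joins two carbons with different substituents: C4 is a methylene end with two hydrogens and nothing else, while C9 has no hydrogen and carries two groups, an acetoxy group attached through its oxygen and a methyl ester group attached through its carbonyl carbon. So one partner offers two end atoms, C1 and O8, with N7 between them, and the other offers two neighbouring carbons, C4 and C9.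

Now look at the other side of the arrow: `COC(=O)[C@@:9]1(OC(C)=O)[O:8][N:7]=[C:1](Cl)[CH2:4]1`. Here a five-membered ring runs O8, N7, C1, C4, C9 and back to O8. Walk around it and the new connections stand out. C1 is now bonded to C4, so the chlorine-bearing carbon is joined to the methylene end. O8 is now bonded to C9, so the oxygen sits on the carbon with the acetoxy and ester groups. Both groups stay on C9, which is now a stereocentre in the ring, and the chlorine stays on C1. The formal charges are gone in the product. N7 has a double bond to C1 in place of the triple bond, and C4 and C9 are joined by a single bond in place of the double bond. Nothing leaves: every atom of both partners ends up in the one product.

All of this is written as one reaction step. At its saddle point the reacting atoms form a ring of five atoms, with the carbonyl group of the methyl ester turned s-cis to the reacting C4-C9 double bond.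

No structure was relaxed in a solvent: each number there rests on single points at the gas-phase geometries and is set against the gas phase; energies are electronic, at B3LYP-D3(BJ)/def2-SVP, the barrier counted from the complex of the two partners; 0.5 kcal/mol or less counts as about the same. For this step the calculation gives a barrier of 10.0 kcal/mol in the gas phase. In acetonitrile the conductor-like model leaves the barrier unchanged to the tenth of a kcal/mol and SMD lowers it by 0.5 kcal/mol: both count as about the same as in the gas phase. In toluene the conductor-like model lowers the barrier by 0.1 kcal/mol and SMD lowers it by 0.3 kcal/mol: both count as about the same as in the gas phase. In the conductor-like model the barrier comes out about the same in acetonitrile and in toluene: 0.1 kcal/mol apart. By charge is meant the IAO charge. The labelled atoms are C1, N7 and O8 of the chlorinated partner and C4 and C9 of the acrylate partner; at them C1-C4 and O8-C9 form, C4-C9 drops to a single bond and C1-N7 drops to a double bond. At the transition state the labelled atoms bear 0.16 e less charge, signs aside, than at the reactant end of the path. Take 100 steps computed alike whose labelled atoms bear over 0.10 e less charge, signs aside, at the transition state: acetonitrile in the conductor-like model lowers the barrier in 31 of them, leaves it about the same in 36 and raises it in 33; this step is among the 36 with about the same barrier; in SMD acetonitrile leaves this step's barrier about the same.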